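`Fc1c(F)c(F)c([C@H:7]2[CH2:1][C:5](c3ccccc3)=[N:9]2)c(F)c1F>>Fc1c(F)c(F)c(/[CH:7]=[N:9]/[C:5](c2ccccc2)=[CH2:1])c(F)c1F`

`FC(F)(F)O[C@H:7]1[CH2:1][C:5](c2ccccc2)=[N:9]1>>FC(F)(F)O/[CH:7]=[N:9]/[C:5](c1ccccc1)=[CH2:1]`

Each of the two reactions drawn here, read from left to right, is a four-electron ring opening of a 1-azetine.

The single change between the two structures is the group on C7: a pentafluorophenyl ring in the pentafluorophenyl member, a trifluoromethoxy group, bonded through its oxygen, in the trifluoromethoxy member. Note for later: the rest of the drawing is identical in both. Each reactant is a four-membered ring of C1, C5, N9 and C7. C1 is a ring methylene bonded to C5 and C7. C5 carries a phenyl ring and is double-bonded to N9. N9 is singly bonded to C7, and C7 holds one hydrogen and the varied group, with its stereocentre drawn as one enantiomer.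

The bond changes are the same for both members. C1-C7 breaks, which opens the ring, and no new pair of atoms gets joined. C1-C5 rises to a double bond, N9-C7 rises to a double bond, and C5-N9 drops to a single bond. Position of the varied group: directly on C7, a reacting atom, which is one end of the bond that breaks and one end of the new double bond to N9. Each product is an open chain: a terminal methylene C1 double-bonded to C5, C5 still bearing the phenyl ring and singly bonded to N9, and N9 double-bonded to C7, which keeps its hydrogen and the varied group.

For either member a barrier is the height above the reactant at its lowest located minimum; no lower barrier is named where the two lie within 1.0 kcal/mol; one set of geometries, from the gas phase, serves both media; every barrier below is an electronic energy at B3LYP-D3(BJ)/def2-SVP.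

The pentafluorophenyl member's barrier stands at 29.9 kcal/mol and the trifluoromethoxy member's at 27.1 kcal/mol in the gas phase; between the two lies a gap of 2.8 kcal/mol, the trifluoromethoxy member being the lower.

In a conductor-like polarizable continuum model of toluene, the pentafluorophenyl member has a barrier of 30.1 kcal/mol and the trifluoromethoxy member one of 27.9 kcal/mol: the two lie 2.2 kcal/mol apart, and the trifluoromethoxy member has the lower barrier.

From the gas phase to the conductor-like model of toluene the pentafluorophenyl member's barrier moves by +0.2 kcal/mol and the trifluoromethoxy member's by +0.8 kcal/mol; the trifluoromethoxy member's barrier less the pentafluorophenyl member's makes a gap of -2.8 kcal/mol before the change and of -2.2 kcal/mol after, a move of 0.6 kcal/mol.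

With 399 pairs of 336 reactions of this class counted, by size, the median move is 0.2 kcal/mol for a barrier and 0.2 kcal/mol for a gap, and eight gaps of ten move by 0.5 kcal/mol or less; counted over the 266 pairs whose gap is called in the gas phase: the same order in the conductor-like model of toluene in 256, the other order in none, too close to call in 10; the count takes in this pair too.

When a further pair of the class is taken up, what the gap is in the gas phase serves as the estimate in the conductor-like model of toluene, and eight of ten stay within 0.5 kcal/mol of that; a single barrier moves no further here than a gap: 0.2 kcal/mol in the median against 0.2 kcal/mol; the 0.5 kcal/mol comes from the spread of the gaps' moves and says nothing of the error of the continuum model.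

The gap of this pair moves by 0.6 kcal/mol, which lies beyond the 0.5 kcal/mol that covers eight cases of ten; and the order stands: the lower barrier is the trifluoromethoxy member's in the gas phase and in the conductor-like model of toluene.

How often such an estimate holds was counted on some computed cases of the class; for further cases it may hold less often.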